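`[CH:3]#[N+:8][NH-:1].CC(C)(C)O[CH:6]=[C:9](C)C`

I start from the ring of five atoms in which the bonds change: C3, N8 and N1 from one partner, C6 and C9 from the other. The step as drawn is `[CH:3]#[N+:8][NH-:1].CC(C)(C)O[CH:6]=[C:9](C)C>>CC(C)(C)O[C@H:6]1[NH:1][N:8]=[CH:3][C:9]1(C)C`.

The step drawn here, read from left to right, is a 1,3-dipolar cycloaddition of a nitrile imine to an alkene.

I read the left side. C3 carries one hydrogen and is tied to N8, and N8 is tied to N1, which also carries a hydrogen. In the second molecule C6 bears the tert-butoxy group and C9 bears two methyl groups. I read the right side. Two bonds form, C3-C9 and N1-C6, and the five atoms close into one ring. C9-C6 drops to a single bond. C3-N8 is drawn triple on the left and double on the right.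

That settles the connectivity. Now the energy. How high is the saddle point? From which starting point do I count it? What happens to the number when the method changes on the same geometries?

I take this convention: the level is ωB97M-V/def2-TZVP//B3LYP-D3(BJ)/def2-SVP in the gas phase, the energies are given in electronic energy and a barrier is counted from the separated molecules, unless something else is named. Here the calculation finds a barrier that comes to 9.8 kcal/mol in electronic energy above the separated molecules at ωB97M-V/def2-TZVP//B3LYP-D3(BJ)/def2-SVP in the gas phase.

The reactant end of the path has a minimum of its own, the complex of the two partners. I take that minimum as a second zero. The same saddle point then carries a barrier that comes to 15.0 kcal/mol in electronic energy above the complex of the two partners at ωB97M-V/def2-TZVP//B3LYP-D3(BJ)/def2-SVP in the gas phase. How far apart do the two zeros lie? Counted from the complex of the two partners the barrier in electronic energy at B3LYP-D3(BJ)/def2-SVP in the gas phase is 6.7 kcal/mol higher than counted from the separated molecules. The depth of the complex is no sharp number here: in a double-zeta basis close partners borrow each other's basis functions, and that lowers both the complex and the transition state by a few kcal/mol against the separated molecules.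

I turn to the level and keep the geometries. On the geometries optimised at B3LYP-D3(BJ)/def2-SVP, the saddle point's and those of the minima on both sides, the barrier in electronic energy above the separated molecules in the gas phase comes to 5.6 kcal/mol at B3LYP-D3(BJ)/def2-SVP, 8.0 kcal/mol at B3LYP-D3(BJ)/def2-TZVP, 8.3 kcal/mol at M06-2X/6-311+G(d,p), 11.2 kcal/mol at M06-2X/def2-TZVP and 9.8 kcal/mol at ωB97M-V/def2-TZVP. I take the shifts one at a time. With B3LYP-D3(BJ)/def2-SVP as the reference, B3LYP-D3(BJ)/def2-TZVP//B3LYP-D3(BJ)/def2-SVP gives a barrier, counted from the separated molecules, that is 2.4 kcal/mol higher, in electronic energy in the gas phase. Next, with B3LYP-D3(BJ)/def2-SVP as the reference, M06-2X/6-311+G(d,p)//B3LYP-D3(BJ)/def2-SVP gives a barrier, counted from the separated molecules, that is 2.7 kcal/mol higher, in electronic energy in the gas phase. Then, with B3LYP-D3(BJ)/def2-SVP as the reference, M06-2X/def2-TZVP//B3LYP-D3(BJ)/def2-SVP gives a barrier, counted from the separated molecules, that is 5.6 kcal/mol higher, in electronic energy in the gas phase.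

I turn to where the step leads. I read a -55.8 kcal/mol reaction energy in electronic energy between the minima at the two ends of the path at B3LYP-D3(BJ)/def2-SVP in the gas phase. I also read a -63.9 kcal/mol reaction energy in electronic energy between the minima at the two ends of the path at ωB97M-V/def2-TZVP//B3LYP-D3(BJ)/def2-SVP in the gas phase.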